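Student: If somebody looks only at the drawn structures of this rearrangement, how high a barrier and what kind of transition state can they name, and what does the calculation give?

Let us begin with what the forecaster could see. It had the ether `C/C=C/COc1ccc(Br)cc1` and the ketone `C=C[C@H](C)[C@H]1C=C(Br)C=CC1=O`, the labelled reaction `C/[CH:7]=[CH:10]/[CH2:5][O:8][c:4]1[cH:3][cH:12][c:6](Br)[cH:1][cH:11]1>>C[C@@H:7]([CH:10]=[CH2:5])[C@@H:3]1[C:4](=[O:8])[CH:11]=[CH:1][C:6](Br)=[CH:12]1`, the bonds that change, the chair shape of the path, and the method and medium. It saw no energy, no length and no bond order.

What the drawings show is open to anyone. In the reactant O8 links the ring carbon C4 to the methylene carbon C5. C5 is bonded to C10, and C10 is doubly bonded to C7, the carbon that bears the methyl group. C3 is the ring carbon next to C4, and the bromine stands on C6, opposite C4 in the six-membered ring. In the product C3-C7 is a new bond, and O8-C5 breaks. C4-O8 rises to a double bond, C5-C10 rises to a double bond, and C10-C7 drops to a single bond. C3 now carries four single bonds, so the ring of the product is a dienone.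

From this the forecaster reasoned toward its guesses. It reasoned that the breaking of the carbon-oxygen bond would run in front of the making of the carbon-carbon bond, because the ring and the bromine should stabilise the oxygen as it departs. The forecaster thought that C3 would be reluctant to bond, since the ring has to give up its benzene character. It therefore expected a stretched carbon-oxygen bond and a long carbon-carbon distance at the saddle point. The forecaster argued that the same sacrifice of the ring should put the barrier above that of a rearrangement with no benzene ring. It expected the methyl group on C7 to lower the barrier somewhat and the remote bromine to matter little. The forecaster judged that advanced breaking and lagging making would balance, and it concluded that the transition state would be central.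

Now to the calculation, geometry first. The optimised saddle point is of chair shape and has a single imaginary frequency of 334i cm-1. The new bond comes first: in the reactant C3 and C7 are unbonded, and the saddle point has C3-C7 at 2.23 Å at the transition state. The forecast of 2.25 Å for C3-C7 came out 0.02 Å too long, which counts as a hit. The path ends with C3-C7 at 1.58 Å at the product end of the path.

The ether bond starts out as O8-C5 at 1.42 Å at the reactant end of the path. At the top of the path the calculation finds O8-C5 at 2.23 Å at the transition state. On that length, the forecast of 1.95 Å for O8-C5 came out 0.28 Å too short.

How far has each bond come? A word on the measure: the bond orders are of Wiberg's kind, in the IAO basis and the charges are IAO charges, at B3LYP-D3(BJ)/def2-SVP. The saddle point shows C3-C7 with a bond order of 0.36 at the transition state and O8-C5 with a bond order of 0.23. Counted as progress, C3-C7 has made 39% of its change in bond order, and O8-C5 has made 76% of its change in bond order. On average the two forming and breaking bonds stand at 57% of their change in bond order. As for the place of the saddle point on the path, the blind forecast that the transition state would be central holds: the saddle point is central.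

The other bonds of the chair can be read the same way: there is C4-O8 with a bond order of 1.49 at the transition state, C5-C10 with a bond order of 1.58 and C10-C7 with a bond order of 1.36.

The energies remain. For these, what follows is electronic energy at ωB97M-V/def2-TZVP on geometries from B3LYP-D3(BJ)/def2-SVP in the gas phase wherever nothing else is named, with each barrier counted from the minimum at the reactant end of the path. The dienone comes out with a reaction energy of 13.6 kcal/mol in electronic energy between the minima at the two ends of the path at ωB97M-V/def2-TZVP//B3LYP-D3(BJ)/def2-SVP in the gas phase. The climb to the saddle point is a barrier of 40.1 kcal/mol in electronic energy above the minimum at the reactant end of the path at ωB97M-V/def2-TZVP//B3LYP-D3(BJ)/def2-SVP in the gas phase. Here the blind forecast of 32.5 kcal/mol for the barrier in electronic energy above the minimum at the reactant end of the path at ωB97M-V/def2-TZVP//B3LYP-D3(BJ)/def2-SVP in the gas phase came out 7.6 kcal/mol too low.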